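Notes to self on the ring contraction of `[H]/N=C1\OC=C(C)\C1=N\[H]`, labelled `[H]/N=[C:4]1\O[CH:1]=[C:9](C)\[C:8]1=N\[H]`.

Start with what sits where. The reactant is a five-membered ring made of one oxygen and four carbons. C4 carries an exocyclic imine group and is bonded to the ring oxygen on one side and to C8 on the other side. C8 carries the second exocyclic imine group and is bonded to C9. C9 bears the methyl group and is double-bonded to C1. C1 has one hydrogen and closes the ring back to the oxygen. So both C4 and C1 are neighbours of the same oxygen.

The product is `[H]/N=[C:4]1\O[CH:1]1[C:9](C)=[C:8]=N`. Here C4, C1 and the oxygen make a three-membered ring, and C4 keeps its imine group. C9, still with its methyl group, now hangs off C1 as a side chain that ends in C8 and its nitrogen.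

Bond bookkeeping from the drawings: C4-C1 forms. C4-C8 breaks. C9-C1 drops to a single bond. C8-C9 rises to a double bond. The reacting atoms C4, C1, C9 and C8 form a ring of four atoms at the transition state.

Questions to carry along the path. How many stages does the path have? Where on it does the transition state lie? How far along does each of C4-C1 and C4-C8 reach the midpoint of its change? How high is the climb?

Conventions, once: the bond orders are of Wiberg's kind, in the IAO basis, and energies are given in electronic energy at B3LYP-D3(BJ)/def2-SVP in the gas phase, unless something else is named, and a barrier is counted from the minimum at the reactant end of the path.

On the shape, the path runs in one stage.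

The thing to watch in the molecule is C4, which swaps one carbon partner for another. Look at both of its contacts in the middle of the stretch: 51% into the stretch of the path in which the bonds change, the electronic energy at B3LYP-D3(BJ)/def2-SVP in the gas phase stands at 91.2 kcal/mol above the minimum at the reactant end of the path; C4-C1 is 1.78 Å long (bond order 0.40), C4-C8 is 1.96 Å long (0.48).

For the midpoints of the two changes, C4-C8 reaches half of its change at 51% of the stretch of the path in which the bonds change, and C4-C1 reaches half of its change at 56% of that stretch.

Next, the location of the top. In the calculation the transition state lies at 60% of that stretch, and judged by how far the bond changes have come, the transition state is late.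

The height comes out as a barrier of 93.8 kcal/mol in electronic energy above the minimum at the reactant end of the path at B3LYP-D3(BJ)/def2-SVP in the gas phase. A single-point energy on the same geometry gives a barrier of 93.0 kcal/mol in electronic energy above the minimum at the reactant end of the path at ωB97M-V/def2-TZVP//B3LYP-D3(BJ)/def2-SVP in the gas phase.

What remains is the product end. There the items to check are the closed three-membered ring, the distance from C4 to the departed C8, and the energy that is left: 98% into the stretch of the path in which the bonds change, the electronic energy at B3LYP-D3(BJ)/def2-SVP in the gas phase stands at 69.1 kcal/mol above the minimum at the reactant end of the path; C4-C1 is 1.52 Å long (bond order 0.91), C4-C8 is 2.32 Å long (0.05).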